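`Br[C:5]#[N+:9][O-:3].N#CC[N:8]=[CH2:7]`

Bromine sits on C5 of `Br[C:5]#[N+:9][O-:3]`, and C5 is triply bonded to N9, which bears a formal positive charge and carries O3 with a formal negative charge. In `N#CC[N:8]=[CH2:7]`, a cyanomethyl group sits on N8, and N8 is double bonded to the methylene end C7. The step as drawn is `Br[C:5]#[N+:9][O-:3].N#CC[N:8]=[CH2:7]>>N#CC[N:8]1[C:5](Br)=[N:9][O:3][CH2:7]1`. As drawn, from left to right, this step is a 1,3-dipolar cycloaddition of a nitrile oxide to an imine. Two bonds form, C5-N8 and O3-C7. N8-C7 drops to a single bond, and C5-N9 stands as a double bond in the drawn product, where bromine stays on C5 and the cyanomethyl group stays on N8. The product holds a ring of five atoms: N8, C5, N9, O3 and C7. At the transition state the reacting atoms form a ring of five atoms.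

How high is the barrier of this step? From which starting point is the climb counted, what does each level of theory make of it, and what does the medium do to it? In what follows, energies are given in electronic energy at ωB97M-V/def2-TZVP//B3LYP-D3(BJ)/def2-SVP in the gas phase, unless something else is named, and a barrier is counted from the separated molecules. Counted that way, the step has a barrier in electronic energy above the separated molecules at ωB97M-V/def2-TZVP//B3LYP-D3(BJ)/def2-SVP in the gas phase that comes to 11.3 kcal/mol. The two partners also form a complex, and this minimum is a second starting point. From it the calculation gives a barrier in electronic energy above the complex of the two partners at ωB97M-V/def2-TZVP//B3LYP-D3(BJ)/def2-SVP in the gas phase that comes to 15.1 kcal/mol. For the two zeros, counted from the complex of the two partners the barrier in electronic energy at B3LYP-D3(BJ)/def2-SVP in the gas phase is 5.4 kcal/mol higher than counted from the separated molecules. Keep basis-set superposition in mind: with a double-zeta basis, partners that sit close use each other's basis functions, so the complex and the saddle point both come out a few kcal/mol too low relative to the separated molecules.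

The next question keeps the geometries as they are: what does each level make of the same saddle point? Level by level, the barrier in electronic energy above the separated molecules in the gas phase, always with the saddle point and the minima on both sides as optimised at B3LYP-D3(BJ)/def2-SVP, comes to 6.5 kcal/mol at B3LYP-D3(BJ)/def2-SVP, 14.3 kcal/mol at M06-2X/def2-TZVP, 7.3 kcal/mol at PBE0-D3(BJ)/def2-SVP, 10.9 kcal/mol at ωB97X-D/def2-SVP and 11.3 kcal/mol at ωB97M-V/def2-TZVP. Taken singly, set against B3LYP-D3(BJ)/def2-SVP, PBE0-D3(BJ)/def2-SVP//B3LYP-D3(BJ)/def2-SVP moves the barrier, counted from the separated molecules, by 0.8 kcal/mol, which counts as about the same, both in electronic energy in the gas phase. Next, set against B3LYP-D3(BJ)/def2-SVP, ωB97X-D/def2-SVP//B3LYP-D3(BJ)/def2-SVP raises the barrier, counted from the separated molecules, by 4.4 kcal/mol, both in electronic energy in the gas phase. Then, set against B3LYP-D3(BJ)/def2-SVP, M06-2X/def2-TZVP//B3LYP-D3(BJ)/def2-SVP raises the barrier, counted from the separated molecules, by 7.8 kcal/mol, both in electronic energy in the gas phase.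

The medium is the remaining question. Going from the gas phase to a conductor-like polarizable continuum model of acetonitrile at B3LYP-D3(BJ)/def2-SVP, in electronic energy, raises the barrier, counted from the separated molecules, by 1.1 kcal/mol, while going from the gas phase to the SMD (solvation model based on density) continuum model of acetonitrile at B3LYP-D3(BJ)/def2-SVP, in electronic energy, moves the barrier, counted from the separated molecules, by 0.0 kcal/mol, which counts as about the same. For the second solvent, going from the gas phase to a conductor-like polarizable continuum model of toluene at B3LYP-D3(BJ)/def2-SVP, in electronic energy, moves the barrier, counted from the separated molecules, by 0.7 kcal/mol, which counts as about the same, and going from the gas phase to the SMD (solvation model based on density) continuum model of toluene at B3LYP-D3(BJ)/def2-SVP, in electronic energy, moves the barrier, counted from the separated molecules, by 0.2 kcal/mol, which counts as about the same.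

The path ends at the ring `N#CCN1CON=C1Br`. The step has a -38.7 kcal/mol reaction energy in electronic energy between the minima at the two ends of the path at B3LYP-D3(BJ)/def2-SVP in the gas phase. The same path has a -45.6 kcal/mol reaction energy in electronic energy between the minima at the two ends of the path at ωB97M-V/def2-TZVP//B3LYP-D3(BJ)/def2-SVP in the gas phase.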